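Exam question: for the step `CC(=O)OCc1cc(C)[n:1][c:6]([N:7]=[N+:2]=[N-:9])c1>>CC(=O)OCc1cc(C)[n:1]2[c:6](c1)[n:7][n:2][n:9]2`, follow the path from the reactant end to the product end and state where the transition state lies and how high the barrier is.

Answer. The reactant `CC(=O)OCc1cc(C)[n:1][c:6]([N:7]=[N+:2]=[N-:9])c1` is a pyridine ring with three substituents. N1 is the ring nitrogen, and it has two ring carbons as neighbours. One of them is C6, which carries the azide group through N7. The other carries a methyl group. The ring carbon across from N1 carries a methylene group, and this methylene bears the ester group. The azide chain runs from C6 through N7 and N2 to the terminal atom N9. As drawn, N2 has a formal positive charge and N9 a formal negative charge.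

The one bond drawn as forming is N1-N9. N1 and N9 are already linked through C6, N7 and N2, so this bond closes a ring. In the product `CC(=O)OCc1cc(C)[n:1]2[n:9][n:2][n:7][c:6]2c1` a five-membered ring is fused to the six-membered ring, and the drawing has no formal charges left. N1 now has three bonds within the ring system, and C6-N7 gains double-bond character.

The step drawn here, read from left to right, is an azide-tetrazole ring closure.

Three questions stay open: where the transition state lies on the path, how high the barrier is, and how far the bond change has come at the transition state.

For the energies that follow, the level is B3LYP-D3(BJ)/def2-SVP in the gas phase, the energies are given in electronic energy and a barrier is counted from the minimum at the reactant end of the path, unless something else is named. N1-N9 is the bond to follow, and bond orders are Wiberg bond orders in the IAO basis. The path runs in one stage.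

Where does the transition state lie? The transition state is reached at 46% of the stretch of the path in which the bonds change.

Now look at the distance between N1 and N9, the two atoms of the new bond: 46% into the stretch of the path in which the bonds change, the electronic energy at B3LYP-D3(BJ)/def2-SVP in the gas phase stands at 19.4 kcal/mol above the minimum at the reactant end of the path; N1-N9 is 2.01 Å long (bond order 0.43).

How high is the barrier? The calculation assigns the step a barrier of 19.4 kcal/mol above the minimum at the reactant end of the path, in electronic energy at B3LYP-D3(BJ)/def2-SVP in the gas phase. Beside it stands a barrier of 19.3 kcal/mol above the minimum at the reactant end of the path, in electronic energy at ωB97M-V/def2-TZVP//B3LYP-D3(BJ)/def2-SVP in the gas phase.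

How far has the bond change come at the transition state? Judged by how far the bond change has come at the transition state, 35% (under 40% early, over 60% late), the transition state is early; the per cent of the stretch says where it lies on the way, which is another measure.

At what point of the path has N1-N9 made half of its change? N1-N9 has made half of its change by 60% of the stretch of the path in which the bonds change.

The next place to look at N1-N9 is the close of the stretch: 100% into the stretch of the path in which the bonds change, the electronic energy at B3LYP-D3(BJ)/def2-SVP in the gas phase stands at 3.2 kcal/mol above the minimum at the reactant end of the path; N1-N9 is 1.42 Å long (bond order 1.12).

From the point at 100% of that stretch the energy has 4.5 kcal/mol yet to fall to the minimum at the product end of the path. The step as a whole has a -1.3 kcal/mol reaction energy between the minima at the two ends of the path, in electronic energy at B3LYP-D3(BJ)/def2-SVP in the gas phase.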